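In `C[C:1](=[CH2:6])[CH-:8][N+:5](C(F)(F)F)=[CH2:9]>>C[C:1]1=[CH:8][N:5](C(F)(F)F)[CH2:9][CH2:6]1`, a methyl group sits on C1 and a trifluoromethyl group on N5, and these two atoms stand next to the methylene ends C6 and C9. As drawn, from left to right, this step is a 1,5-electrocyclisation of a C-vinyl azomethine ylide.

What does each atom of the reactant carry? C6 and C9 each bear two hydrogens and no other group. C6 is double-bonded to C1, and C9 is double-bonded to N5, which holds the formal positive charge. C8 stands between C1 and N5, with one hydrogen and the formal negative charge.

Which bonds change? C9-C6 forms, joining the two methylene ends. C1-C6 drops to a single bond, N5-C9 drops to a single bond, and C8-C1 rises to a double bond.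

What is new in the product? It has a five-membered ring, closed by the new bond between the methylene carbons. C8 now bears no formal charge and neither does N5, and the methyl group stands on a ring carbon of the new double bond.

The geometries come from B3LYP-D3(BJ)/def2-SVP; the barriers, electronic energies in the gas phase, count from the reactant at its lowest located minimum. -1.0 kcal/mol: by so much this step's barrier moves from B3LYP-D3(BJ)/def2-SVP, 5.8 kcal/mol, to ωB97M-V/def2-TZVP, 4.8 kcal/mol. Over 102 steps of the class, computed alike, that change has a median of -1.5 kcal/mol; its middle eight tenths run from -1.9 kcal/mol to -0.5 kcal/mol: this step lies inside that span. For a next step computed alike expect the barrier at ωB97M-V/def2-TZVP within 1.0 kcal/mol of its barrier at B3LYP-D3(BJ)/def2-SVP plus the class's median: the sum lay that near in eight of ten or more of the steps counted. Left as it stands, this step's 5.8 kcal/mol at B3LYP-D3(BJ)/def2-SVP lies 1.0 kcal/mol from its barrier at ωB97M-V/def2-TZVP; adding the median gives 4.3 kcal/mol and leaves 0.5 kcal/mol: within the allowance. This step does not belong to the 102 steps counted.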